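`C[C:7](C)=[NH+:5][O-:9].C[C:6]#[CH:4]`

I start from the bonds. C7-C4 forms. C6-O9 forms. Those are the two new bonds, and everything else has to make room for them.

Now the molecules. One partner is `C[C:7](C)=[NH+:5][O-:9]`. In it C7 carries two methyl groups and a double bond to N5. N5 bears a hydrogen and a positive formal charge. O9 sits on N5 and bears the negative formal charge. The other partner is `C[C:6]#[CH:4]`. C4 is the end of the triple bond that carries a hydrogen, C6 the end that carries the methyl group.

I pair the ends. C7 meets C4. O9 meets C6. The product is `C[C:6]1=[CH:4][C:7](C)(C)[NH:5][O:9]1`, a ring made of C6, C4, C7, N5 and O9. I check the rest of the drawing. C7-N5 drops to a single bond. The triple bond C6-C4 is drawn as a double bond in the ring. N5 and O9 are neutral in the product.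

At the transition state the reacting atoms form a ring of five atoms. I note that and move on.

What is still open? How high is the climb? Where on the path does the transition state lie? How do the lengths of C7-C4 and C6-O9 stand at each point I look at?

I need conventions before any number. For the energies, the level is B3LYP-D3(BJ)/def2-SVP in the gas phase and the energies are given in electronic energy, unless something else is named; a barrier is counted from the complex of the two partners. For the bonds, by bond order is meant the Wiberg bond order in the IAO basis.

I walk the path from the reactant end. I stop at a point in the opening part of the stretch and look at the two gaps, carbon to carbon and carbon to oxygen. In the calculation, at 24% of the stretch of the path in which the bonds change the electronic energy at B3LYP-D3(BJ)/def2-SVP in the gas phase is 15.9 kcal/mol above the complex of the two partners, with C7-C4 at 2.35 Å (bond order 0.17), C6-O9 at 2.29 Å (0.16).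

Next I want the top itself. Where is it? The computed path says that the transition state lies at 38% of the stretch of the path in which the bonds change. By the same measure, judged by how far the bond changes have come, the transition state is early.

What do the two gaps look like there? Here at 38% of the stretch of the path in which the bonds change the electronic energy at B3LYP-D3(BJ)/def2-SVP in the gas phase is 18.0 kcal/mol above the complex of the two partners, with C7-C4 at 2.20 Å (bond order 0.32), C6-O9 at 2.15 Å (0.29).

How high is that as a barrier? For the climb the calculation finds a barrier in electronic energy above the complex of the two partners at B3LYP-D3(BJ)/def2-SVP in the gas phase that comes to 18.0 kcal/mol. A second level on the same geometry yields a barrier in electronic energy above the complex of the two partners at ωB97M-V/def2-TZVP//B3LYP-D3(BJ)/def2-SVP in the gas phase that comes to 20.0 kcal/mol.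

Is there any stop on the way across? On that point, the path has a single stage.

Now each new bond by itself. For the carbon-carbon bond, C7-C4 is half changed at 50% of the stretch of the path in which the bonds change. For the carbon-oxygen bond, C6-O9 is half changed at 57% of that stretch.

One stop is left, at the product end. I look at the ring with its two new bonds, and at where the energy now stands. There, at 98% of the stretch of the path in which the bonds change the electronic energy at B3LYP-D3(BJ)/def2-SVP in the gas phase is 31.2 kcal/mol below the complex of the two partners, with C7-C4 at 1.61 Å (bond order 0.94), C6-O9 at 1.47 Å (0.96).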